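In `COC(=O)[C:5](C)=[N+:2]=[N-:1].FC(F)(F)[C:9]#[CH:7]>>COC(=O)[C@:5]1(C)[N:2]=[N:1][C:9](C(F)(F)F)=[CH:7]1`, which bonds have to be made and broken between the labelled atoms? The step drawn here, read from left to right, is a 1,3-dipolar cycloaddition of a diazo compound to an alkyne. Two bonds form, C5-C7 and N1-C9, and each joins an atom of one molecule to an atom of the other. No bond breaks in this step. Three bonds stay in place between the same atoms: C5-N2, N2-N1 and C7-C9.

What are the two molecules that meet? The diazo compound `COC(=O)[C:5](C)=[N+:2]=[N-:1]` holds the chain C5, N2, N1. C5 is doubly bonded to N2, and N2 is doubly bonded to N1. N2 carries a formal positive charge and N1, the end of the chain, a formal negative charge. The alkyne `[CH:7]#[C:9]C(F)(F)F` holds the triple bond C7-C9.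

What stands at the reacting atoms? C5 bears a methyl group and a methyl ester group, the latter joined through its carbonyl carbon, so C5 carries no hydrogen. C7 is the end of the alkyne and carries one hydrogen. C9 bears the trifluoromethyl group. N2 and N1 carry no substituent at all.

Which ends meet? C5, with its methyl and ester groups, is joined to the hydrogen-bearing C7. N1 is joined to C9, so the trifluoromethyl group stands on the carbon bonded to N1 in the product.

What becomes of the bonds that stay? C5-N2 drops to a single bond. C7-C9, a triple bond in the alkyne, is a double bond in the product. N2-N1 is drawn as a double bond on both sides of the arrow. The formal charges on N2 and N1 are gone from the drawn product.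

What does the product look like? It is `COC(=O)[C@@:5]1(C)[CH:7]=[C:9](C(F)(F)F)[N:1]=[N:2]1`, a five-membered ring of two nitrogens and three carbons. Going round it, the atoms run C5, N2, N1, C9, C7. C5 holds four single bonds, to N2, C7, the methyl group and the ester group, and it is drawn as a stereocentre. In the calculation, the reacting atoms at the saddle point form a ring of five atoms.

At B3LYP-D3(BJ)/def2-SVP in the gas phase: electronic energies, counted from the complex of the two partners; a bond's progress is the share made of its change in Wiberg bond order between the path's two ends. 17.2 kcal/mol up to the saddle point, -42.3 kcal/mol from end to end of the path. The saddle point in numbers: C5-C7 2.21 Å (bond order 0.31) and N1-C9 2.29 Å (bond order 0.25). There the two forming bonds have come 27% of their way on the mean; in its class, 233 steps computed alike, the median is 27% and eight of ten lie between 23% and 30%: this step lies inside that span. Cut in two at their median reaction energy, -44.0 kcal/mol, these steps part so: the more downhill half has its saddle points at a median of 25%, the other half at 28%: in this class the bonds have come less far at the saddle points of the more downhill steps; this step is of the less downhill half. Over 87 classes computed alike the classes' saddle points lie at a median of 27% in the most downhill third of the classes, by their median reaction energies (-107.9 kcal/mol to -31.5 kcal/mol), of 39% in the middle third and of 51% in the third at the uphill end (-9.5 kcal/mol to +39.7 kcal/mol); this step's class, at -44.0 kcal/mol, stands in the first third; for related steps textbooks know this direction, the more downhill the earlier the saddle point, as the Hammond postulate. In this step's class the bonds have come within 4 points of the class's median in eight of ten or more of the steps: so much to allow for on a next step of the class; less far the more downhill that next step is.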